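`O=[C:4]=[CH:3]F.C[Si](C)(C)CC[CH:2]=[O:8]>>C[Si](C)(C)CC[C@H:2]1[C@H:3](F)[C:4](=O)[O:8]1`

`O=[C:4]=[CH:3]Br.C[Si](C)(C)CC[CH:2]=[O:8]>>C[Si](C)(C)CC[C@H:2]1[C@H:3](Br)[C:4](=O)[O:8]1`

As drawn, from left to right, either reaction is a [2+2] cycloaddition of a ketene with a carbonyl compound to a beta-lactone.

The single change between the two structures is the atom on C3, a reacting atom that acquires a new bond to C2: fluorine in the fluoro member, bromine in the bromo member. Each member starts from a ketene, in which C3 also bears one hydrogen and is doubly bonded to C4, and C4 is doubly bonded to an oxygen atom that stays outside the bond changes. The partner in both members is the same aldehyde, with C2 as its carbonyl carbon and O8 as its carbonyl oxygen; two methylene groups connect C2 to a trimethylsilyl group at the end of the chain. In both reactions two bonds form, C3-C2 and C4-O8. C3-C4 drops to a single bond, and C2-O8 drops to a single bond. Each product contains a four-membered ring. Its members are O8, C2, C3 and C4 in that order around the ring; C4 keeps its outer oxygen as a carbonyl group, C3 carries the halogen, and C2 carries the silyl-bearing chain.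

Two barriers that lie 1.0 kcal/mol or less apart count as too close to call; both media are asked on one set of geometries, optimised in the gas phase; a barrier means, for both members, the height above the separated molecules; the barriers are told in electronic energy, all of them at B3LYP-D3(BJ)/def2-SVP. In the gas phase the barrier is 7.1 kcal/mol for the fluoro member and 12.5 kcal/mol for the bromo member; between the two lies a gap of 5.4 kcal/mol, the fluoro member being the lower. For the fluoro member the barrier in a conductor-like polarizable continuum model of acetonitrile is 6.0 kcal/mol, for the bromo member it is 11.5 kcal/mol; between the two lies a gap of 5.5 kcal/mol, the fluoro member being the lower. The barriers move by -1.1 kcal/mol for the fluoro member and by -1.0 kcal/mol for the bromo member between the gas phase and the conductor-like model of acetonitrile; the gap, the bromo member's barrier less the fluoro member's, goes from +5.4 kcal/mol to +5.5 kcal/mol: a move of 0.1 kcal/mol. For the 455 pairs counted in this class, which 355 reactions make up, the median size of a barrier's move is 0.9 kcal/mol, that of a gap's move 0.7 kcal/mol; 1.5 kcal/mol or less holds for eight of ten gaps; of the 332 pairs whose gap is called in the gas phase, the order is kept in the conductor-like model of acetonitrile by 306, turned round by 5 and too close to call for 21; this pair is among those counted. For a further pair of this class, the gap in the gas phase carries over to the conductor-like model of acetonitrile as it is, within 1.5 kcal/mol in eight cases of ten; against a gap's 0.7 kcal/mol, a barrier's own median move is 0.9 kcal/mol: more, but not twice as much; these numbers leave aside how near the continuum model comes to the truth. Here the gap moves by 0.1 kcal/mol and so lies within the 1.5 kcal/mol that eight of ten keep; the pair's order holds: the fluoro member has the lower barrier in the gas phase and in the conductor-like model of acetonitrile.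

How often such an estimate holds was counted on some computed cases of the class; for further cases it may hold less often.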